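`CC(C)/[CH:5]=[S+:7]/[O-:3].c1coc([C:1]#[CH:8])c1>>CC(C)[C@@H:5]1[S:7][O:3][CH:8]=[C:1]1c1ccco1`

`Clc1ccc(/[CH:5]=[S+:7]/[O-:3])cc1.c1coc([C:1]#[CH:8])c1>>Clc1ccc([C@@H:5]2[S:7][O:3][CH:8]=[C:1]2c2ccco2)cc1`

Taken from left to right as drawn, the one reaction is a 1,3-dipolar cycloaddition of a sulfine (a thiocarbonyl oxide) to an alkyne and so is the other.

In the isopropyl member and the 4-chlorophenyl member alike, the left-hand side holds the same alkyne, with a furan ring on C1, a hydrogen on C8 and a triple bond between the two. Its partner on that side is in each case a sulfine unit in which C5 is doubly bonded to S7, S7 carries a formal positive charge, and O3, singly bonded to S7, carries a formal negative charge. The right-hand side of each member is one neutral molecule with a five-membered ring made up of C5, S7, O3, C8 and C1. The bonds that this side has and the left-hand side has not are C5-C1 and O3-C8; they join C5 and O3, the two ends of the sulfine unit, to the two alkyne carbons. C5-S7 drops to a single bond and C1-C8 drops to a double bond, and the formal charges on S7 and O3 are gone. The one group that is changed stands on C5: an isopropyl group, attached through its central carbon, in the isopropyl member, and a 4-chlorophenyl group, attached through the ring carbon opposite the chlorine, in the 4-chlorophenyl member. C5 is itself an atom whose bonds change: the group sits on such an atom on both sides, on the sulfine carbon on the left and on a ring carbon of the product on the right.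

Either member's reaction energy is a difference between the separate, relaxed molecules of the two sides: right-hand side less left-hand side; structures are not part of the comparison: reactants and products are those optimised at B3LYP-D3(BJ)/def2-SVP for both levels; reaction energies are ranked with their signs, the more negative being the lower, and not ranked at 1.0 kcal/mol or less apart; what is compared throughout is the electronic reaction energy in the gas phase. At B3LYP-D3(BJ)/def2-SVP the reaction energy of the isopropyl member is -68.6 kcal/mol and that of the 4-chlorophenyl member -64.8 kcal/mol; the two differ by 3.8 kcal/mol, with the isopropyl member the lower. Taken at ωB97M-V/def2-TZVP, the reaction energy is -55.4 kcal/mol in the isopropyl member's case and -55.0 kcal/mol in the 4-chlorophenyl member's; the two differ by 0.4 kcal/mol: too close to call. The 4-chlorophenyl member's reaction energy less the isopropyl member's equals the energy of an exchange on paper, in which the 4-chlorophenyl member's reaction runs forwards and the isopropyl member's backwards. The shifts from B3LYP-D3(BJ)/def2-SVP to ωB97M-V/def2-TZVP are +13.2 kcal/mol (the isopropyl member) and +9.8 kcal/mol (the 4-chlorophenyl member); that takes the difference from +3.8 kcal/mol to +0.4 kcal/mol: a change of 3.4 kcal/mol. For this class the count runs over 566 pairs, which draw on 461 reactions: a reaction energy shifts by 11.6 kcal/mol in the median, a difference by 0.6 kcal/mol (sizes only); eight in ten differences change by 1.8 kcal/mol at most; for the 435 pairs that can be ranked at B3LYP-D3(BJ)/def2-SVP, the ranking at ωB97M-V/def2-TZVP is the same in 374, reversed in none and too close to call in 61; that count includes this pair. Given a further pair from this class, take the difference at ωB97M-V/def2-TZVP to be its value at B3LYP-D3(BJ)/def2-SVP: within 1.8 kcal/mol of that value eight times out of ten; in 374 of the 435 ranked pairs the lower member stays the same; single reaction energies are shifted at least twice as much, 11.6 kcal/mol against 0.6 kcal/mol in the median; agreement between the two settings is counted; the accuracy of either level is a separate matter. This pair's own difference changes by 3.4 kcal/mol between the two settings, outside the rule's 1.8 kcal/mol; and a ranking is possible at B3LYP-D3(BJ)/def2-SVP (the isopropyl member lower) but not at ωB97M-V/def2-TZVP.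

How often such an estimate holds was counted on some computed cases of the class; for further cases it may hold less often.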